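Notes to self: the bonds that have to be made and broken, read straight off `CC(C)[C@:1](C)([CH3:4])[Se@@:9](C)=[O:2]>>CC(C)[C:1](C)=[CH2:4].C[Se:9][OH:2]`. The step drawn here, read from left to right, is a selenoxide syn elimination. Two bonds break, H4-C4 and C1-Se9. One bond forms, H4-O2. C4-C1 rises to a double bond. The selenium-oxygen bond is drawn double on the left and single on the right.

One molecule stands on the left, `CC(C)C(C)(C)[Se@@](C)=O`, and two stand on the right. Every atom is drawn neutral, with no formal charges on either side. Se9 in the reactant carries three things: a methyl group, O2 through the drawn double bond, and C1. O2 has no hydrogen and no other neighbour. C1 and Se9 both carry stereo marks in the drawing.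

Now C1. Besides Se9 it carries three carbon groups: a plain methyl group, an isopropyl group, and C4, a methyl carbon with H4 as one of its three hydrogens. C1 bears no hydrogen. The plain methyl group and the isopropyl group also have hydrogens on carbons next to C1, but the step as drawn takes H4 from C4.

What is new on the right: `[CH2:4]=[C:1](C)C(C)C` is an alkene with a double bond between C1 and C4. C4 is now a methylene end, and C1 bears the plain methyl group and the isopropyl group. In `C[Se:9][OH:2]`, O2 bears the former H4 as a hydroxy group, and Se9 bears the methyl group and O2, each through a single bond.

Counted from the reactant at its lowest located minimum: electronic energies, gas phase, geometries from B3LYP-D3(BJ)/def2-SVP throughout. This step's barrier is 16.4 kcal/mol at B3LYP-D3(BJ)/def2-SVP and 24.4 kcal/mol at ωB97M-V/def2-TZVP: it moves by +8.0 kcal/mol. That move has a median of +7.7 kcal/mol in its class (35 steps computed alike) and runs from +6.2 kcal/mol to +8.5 kcal/mol in eight of ten: this step lies inside that span. What to allow for on a next step of this class computed alike: 1.5 kcal/mol around the barrier at B3LYP-D3(BJ)/def2-SVP with the class's median added, as in eight of ten or more of these steps. This step's own sum, 24.1 kcal/mol, misses its barrier at ωB97M-V/def2-TZVP by 0.3 kcal/mol: within the allowance; taken as it is, the barrier at B3LYP-D3(BJ)/def2-SVP misses that at ωB97M-V/def2-TZVP by 8.0 kcal/mol; this step is itself among the 35 steps counted.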